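Bonds to break and rebuild in `CC(C)[C:5]1=[CH:7][CH2:1][S:8](=O)(=O)[C@H:3]1C>>CC(C)/[C:5]([CH:7]=[CH2:1])=[CH:3]/C.O=[S:8]=O`: C1-S8 and C3-S8 break, C1-C7 rises to a double bond, C5-C3 rises to a double bond, and C7-C5 drops to a single bond. As drawn, from left to right, this step is a cheletropic loss of sulfur dioxide from a 3-sulfolene to a diene. Note to self: write the ring out atom by atom. The reactant `CC(C)[C:5]1=[CH:7][CH2:1][S:8](=O)(=O)[C@H:3]1C` is a five-membered ring running S8, C1, C7, C5, C3 and back to S8. Sulfur is the one ring atom that is not carbon, and it carries two oxygens, each drawn with a double bond. C1 is a methylene carbon with two hydrogens. C7 has one hydrogen and is double-bonded to C5. C5 has no hydrogen and bears the isopropyl group. C3 bears a methyl group and one hydrogen, and it is the one stereocentre drawn. So the two carbons on sulfur differ: C1 has hydrogens alone beyond the ring, C3 has the methyl group, and the isopropyl group stands on its ring neighbour C5. The two bonds to sulfur are therefore inequivalent as drawn. No pair of atoms that starts unbonded ends up bonded here, so the step has no bond that forms. S8 leaves with both its oxygens as sulfur dioxide, `O=S=O`. The ring is gone, and the open-chain diene `[CH2:1]=[CH:7]/[C:5](=[CH:3]\C)C(C)C` has two double bonds, C1-C7 and C5-C3, linked through C7-C5. C1 is now a terminal methylene, and on the C5-C3 double bond the isopropyl and methyl groups are drawn on opposite sides. The stereocentre at C3 is gone. The geometries come from B3LYP-D3(BJ)/def2-SVP; the barriers, electronic energies in the gas phase, count from the reactant at its lowest located minimum. From B3LYP-D3(BJ)/def2-SVP to B3LYP-D3(BJ)/def2-TZVP this step's barrier goes from 22.7 kcal/mol to 28.7 kcal/mol: by +6.0 kcal/mol. Its class, 477 steps computed alike, has a median of +5.2 kcal/mol for that change, with eight of ten from +3.7 kcal/mol to +6.3 kcal/mol: this step lies inside that span. The barrier at B3LYP-D3(BJ)/def2-SVP with the class's median added came within 1.5 kcal/mol of the barrier at B3LYP-D3(BJ)/def2-TZVP in eight of ten or more of these steps: allow for as much on a next step of the class. For this step too the sum came within the allowance: 27.9 kcal/mol, 0.8 kcal/mol from its barrier at B3LYP-D3(BJ)/def2-TZVP. B3LYP-D3(BJ)/def2-TZVP puts this step's barrier too low: on the same geometries ωB97M-V/def2-TZVP gives 38.5 kcal/mol.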